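Let us start with what stands on the board: the diene `Fc1ccc(/[CH:2]=[CH:3]/[CH:4]=[CH2:6])cc1` and the aldehyde `FC(F)[CH:1]=[O:7]`. The diene carries the fluoroaryl group on C2, at one end, while C6 at the other end is a methylene end. The aldehyde carries the difluoromethyl group on C1, the carbon of its carbon-oxygen double bond, and O7 is the other atom of that double bond.

The two ends of the diene can meet the two ends of the aldehyde in two ways, and each way goes by two names, endo and exo. The meta paths are drawn as `Fc1ccc(/[CH:2]=[CH:3]/[CH:4]=[CH2:6])cc1.FC(F)[CH:1]=[O:7]>>Fc1ccc([C@H:2]2[CH:3]=[CH:4][CH2:6][C@@H:1](C(F)F)[O:7]2)cc1`. Here C6-C1 forms and C2-O7 forms, so the oxygen ends up on the carbon that bears the aryl group. The ortho paths are drawn as `Fc1ccc(/[CH:2]=[CH:3]/[CH:4]=[CH2:6])cc1.FC(F)[CH:1]=[O:7]>>Fc1ccc([C@@H:2]2[CH:3]=[CH:4][CH2:6][O:7][C@@H:1]2C(F)F)cc1`. Here C2-C1 forms and C6-O7 forms, so the aryl and difluoromethyl groups end up on adjacent ring carbons. On every path C3-C4 rises to a double bond and C2-C3, C4-C6 and C1-O7 drop to single bonds. The endo meta path ends in `Fc1ccc([C@H]2C=CC[C@@H](C(F)F)O2)cc1`, the exo meta path in `Fc1ccc([C@@H]2C=CC[C@@H](C(F)F)O2)cc1`, the endo ortho path in `Fc1ccc([C@@H]2C=CCO[C@@H]2C(F)F)cc1` and the exo ortho path in `Fc1ccc([C@@H]2C=CCO[C@H]2C(F)F)cc1`. On each path the reacting atoms form a ring of six atoms at the transition state.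

The forecaster reasoned that the aryl group on C2 would push the largest nucleophilic coefficient of the diene onto C6. It thought that C1 would be the electrophilic end of the aldehyde and O7 the nucleophilic end. The forecaster expected that C6 bonding to C1 would be the best match. The forecaster argued that a bond from C2 to C1 would be mismatched and would bring the two groups onto adjacent carbons. The forecaster expected that both ortho paths would have barriers well above both meta paths. The forecaster judged that polar carbon-fluorine bonds would give the endo meta path a slight edge over the exo meta path. It reasoned that the endo arrangement would bring the two groups onto one face in the ortho pair. It expected that the exo ortho path would lie below the endo ortho path.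

Unless something else is named, an energy here is an electronic energy at ωB97M-V/def2-TZVP on geometries from B3LYP-D3(BJ)/def2-SVP in the gas phase and a barrier is counted from the separated molecules. The blind forecast that the barriers would rise in the order the endo meta path, the exo meta path, the exo ortho path and the endo ortho path holds as far as the calculation tells them apart: in rising order of the barrier in electronic energy above the separated molecules at ωB97M-V/def2-TZVP//B3LYP-D3(BJ)/def2-SVP in the gas phase: the endo meta path, 16.1 kcal/mol, and the exo meta path, 16.8 kcal/mol, about the same; the endo ortho path, 21.3 kcal/mol, and the exo ortho path, 21.6 kcal/mol, about the same.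

We take the meta pair now. The barrier in electronic energy above the separated molecules at ωB97M-V/def2-TZVP//B3LYP-D3(BJ)/def2-SVP in the gas phase of the exo meta path and that of the endo meta path lie 0.7 kcal/mol apart, which counts as about the same. The endo meta path and the exo meta path lie too close to name a winner. Between the two endo paths, the barrier in electronic energy above the separated molecules at ωB97M-V/def2-TZVP//B3LYP-D3(BJ)/def2-SVP in the gas phase of the endo ortho path lies 5.2 kcal/mol above that of the endo meta path. The four paths span a range of 5.5 kcal/mol between the lowest and the highest value of the barrier in electronic energy above the separated molecules at ωB97M-V/def2-TZVP//B3LYP-D3(BJ)/def2-SVP in the gas phase in the series.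

Now we walk up to each transition state. By bond order is meant the Wiberg bond order in the IAO basis, by charge the IAO charge, at B3LYP-D3(BJ)/def2-SVP. On average the two forming bonds stand at 37% of their change in bond order at the transition state of the endo meta path, and the transition state of the endo meta path is early. On average the two forming bonds stand at 38% of their change in bond order at the transition state of the exo meta path, and the transition state of the exo meta path is early. On average the two forming bonds stand at 42% of their change in bond order at the transition state of the endo ortho path, and the transition state of the endo ortho path is central. On average the two forming bonds stand at 41% of their change in bond order at the transition state of the exo ortho path, and the transition state of the exo ortho path is central.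

Where do the two forming bonds stand on the meta paths? At the transition state of the endo meta path, C6-C1 is further along than C2-O7, and at the transition state of the exo meta path, C2-O7 is less advanced than C6-C1. As for the balance between the forming bonds on each path, in rising order of the synchronicity at the transition state: the endo meta path, 0.62; the exo meta path, 0.69; the endo ortho path, 0.94, and the exo ortho path, 0.98, about the same.

We glance at the far side of each path before going on. On the product side, in rising order of the reaction energy in electronic energy between the separate, relaxed molecules of the two sides at ωB97M-V/def2-TZVP//B3LYP-D3(BJ)/def2-SVP in the gas phase: the endo meta path, -31.7 kcal/mol, and the exo meta path, -31.7 kcal/mol, and the endo ortho path, -31.4 kcal/mol, about the same; the exo ortho path, -30.2 kcal/mol.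

Next we ask how charge sits on the carbons of the forming ring. The endo meta path shows C6 with a charge of -0.29 e at the transition state of the endo meta path, C2 with a charge of -0.01 e and C1 with a charge of 0.14 e. The exo meta path shows C6 with a charge of -0.30 e at the transition state of the exo meta path, C2 with a charge of 0.00 e and C1 with a charge of 0.13 e. The endo ortho path shows C2 with a charge of -0.14 e at the transition state of the endo ortho path, C6 with a charge of -0.12 e and C1 with a charge of 0.11 e. The exo ortho path shows C2 with a charge of -0.15 e at the transition state of the exo ortho path, C6 with a charge of -0.12 e and C1 with a charge of 0.10 e.

Does the charge on C1 at the transition state go along with the barrier?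

Among the four paths, in every pair that differs in both, the lower barrier in electronic energy above the separated molecules at ωB97M-V/def2-TZVP//B3LYP-D3(BJ)/def2-SVP in the gas phase goes with the more positive charge on C1 at the transition state; in one further pair the barrier differs though that charge does not.

Now we turn to O7. In rising order of the charge on O7 at the transition state: the endo meta path, -0.49 e, and the exo meta path, -0.47 e, about the same; the endo ortho path, -0.43 e, and the exo ortho path, -0.41 e, about the same.

Does the charge on O7 at the transition state go along with the barrier?

Among the four paths, in every pair that differs in both, the lower barrier in electronic energy above the separated molecules at ωB97M-V/def2-TZVP//B3LYP-D3(BJ)/def2-SVP in the gas phase goes with the more negative charge on O7 at the transition state.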